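`C[C:5](=[CH2:1])[CH-:7][N+:4](c1ccc(C#N)cc1)=[CH2:8]>>C[C:5]1=[CH:7][N:4](c2ccc(C#N)cc2)[CH2:8][CH2:1]1`

`C[C:5](=[CH2:1])[CH-:7][N+:4](c1cccnc1)=[CH2:8]>>C[C:5]1=[CH:7][N:4](c2cccnc2)[CH2:8][CH2:1]1`

One class holds both reactions shown: taken from left to right as drawn, either one is a 1,5-electrocyclisation of a C-vinyl azomethine ylide.

The single change between the two structures is the group on N4, a 4-cyanophenyl ring in the 4-cyanophenyl member and a 3-pyridyl ring in the 3-pyridyl member. On the left-hand side of each stands an open-chain ylide: N4 carries the formal positive charge and a double bond to the methylene carbon C8, and C7, the carbon with the formal negative charge, links N4 to C5, which bears a methyl group and a double bond to the methylene carbon C1. On the right-hand side stands a neutral molecule with a five-membered ring. Its ring runs N4, C8, C1, C5, C7. The bond that the right-hand side has and the left-hand side lacks is C8-C1, which forms between the two methylene ends. C7-C5 rises to a double bond. N4-C8 drops to a single bond, and C5-C1 drops to a single bond. Both formal charges are gone. The changed group sits directly on N4 on both sides, and N4 is an atom whose bonds change. Its varied part lies further off: the cyano group stands on the ring carbon opposite the one bonded to N4, and the pyridine nitrogen stands one ring carbon away from the one bonded to N4.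

The level B3LYP-D3(BJ)/def2-SVP and the gas phase are common to the four reaction energies; structures are not part of the comparison: reactants and products are those of B3LYP-D3(BJ)/def2-SVP, and so are the harmonic frequencies; one definition serves both members: right-hand side less left-hand side, taken between the reactant and the product, each at its lowest located minimum; reaction energies are ranked with their signs, the more negative being the lower, and not ranked at 1.0 kcal/mol or less apart; a molecule's zero-point-corrected energy takes in, beside the electronic energy, the energy that its harmonic vibrations keep at absolute zero.

The reaction energies in electronic energy are -49.7 kcal/mol (the 4-cyanophenyl member) and -46.6 kcal/mol (the 3-pyridyl member); the 4-cyanophenyl member's reaction energy is the lower of the two, by 3.1 kcal/mol.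

In the zero-point-corrected energy the 4-cyanophenyl member shows a reaction energy of -47.4 kcal/mol, the 3-pyridyl member one of -44.6 kcal/mol; the two differ by 2.8 kcal/mol, with the 4-cyanophenyl member the lower.

On paper, the 3-pyridyl member's reaction forwards and the 4-cyanophenyl member's backwards add up to an exchange, whose energy is the 3-pyridyl member's reaction energy less the 4-cyanophenyl member's.

Between electronic energy and the zero-point-corrected energy the shifts in reaction energy are +2.3 kcal/mol for the 4-cyanophenyl member, +2.0 kcal/mol for the 3-pyridyl member; the difference was +3.1 kcal/mol and becomes +2.8 kcal/mol: a change of 0.3 kcal/mol.

For 122 pairs from 78 reactions of the class, the median shift of a reaction energy is 2.1 kcal/mol in size, the median change of a difference 0.2 kcal/mol; eight in ten differences change by 0.5 kcal/mol or less; for the 107 pairs that can be ranked in electronic energy, the ranking in the zero-point-corrected energy is the same in 103, reversed in none and too close to call in 4; that count includes this pair.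

If a further pair from the class is to be judged, estimate the difference in the zero-point-corrected energy by the one in electronic energy; eight times out of ten the two lie within 0.5 kcal/mol; of the 107 ranked pairs the ranking survives in 103; the 0.2 kcal/mol of a difference compares with 2.1 kcal/mol for a reaction energy on its own: at least double; the accuracy of the harmonic treatment is not what these counts test.

The rule, applied to this pair, misses by 0.3 kcal/mol, within the 0.5 kcal/mol allowed; and the 4-cyanophenyl member keeps the lower reaction energy from electronic energy to the zero-point-corrected energy.

How often such an estimate holds was counted on some computed cases of the class; for further cases it may hold less often.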